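Look at the step as drawn on the board: `CO[C:2](=[O:1])[CH-:5][N+:4]#[C:7]c1ccc(C(C)=O)cc1>>CO[c:2]1[o:1][c:7](-c2ccc(C(C)=O)cc2)[n:4][cH:5]1`. As drawn, from left to right, this step is a ring closure of a C-acyl nitrile ylide to an oxazole. What sits at the atoms that react? C2 is the carbonyl carbon of a methyl ester: it bears a methoxy group and the doubly bonded O1. Its neighbour C5 carries one hydrogen and the formal negative charge. Next along the chain stands N4, with the formal positive charge, joined to C7 by a triple bond. And C7? It carries a benzene ring, and that ring bears an acetyl group para to C7. Read from O1 to C7, the reactant gives you an open chain of five atoms: O1, C2, C5, N4, C7.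

Now turn to the product side. The oxazole is a five-membered ring with one oxygen and one nitrogen in it, and it has no formal charges. What is new? One bond, C7-O1, forms and closes the ring. O1 now stands between C2 and C7, and N4 stands between C5 and C7. What is gone? No bond breaks as drawn, but you do have to redraw the orders along the chain. Take a Kekulé drawing of the oxazole. C2-O1 drops to a single bond. C5-C2 rises to a double bond. C7-N4, triple in the reactant, is a double bond in the ring.

Reaction energies are differences between the reactant and the product, each at its lowest located minimum; electronic energies in the gas phase are used throughout; the two levels differ in how the energy is computed, not in the structures: the geometries are those of B3LYP-D3(BJ)/def2-SVP. At B3LYP-D3(BJ)/def2-SVP this step's reaction energy is -23.3 kcal/mol; at ωB97M-V/def2-TZVP it is -30.7 kcal/mol: the reaction energy shifts by -7.4 kcal/mol. Over 54 counted steps of this class, the median shift is -7.9 kcal/mol, with eight of ten between -8.7 kcal/mol and -6.6 kcal/mol; among those counted, this step lies inside that span. For a further step of this class, the estimate of the reaction energy at ωB97M-V/def2-TZVP is the value at B3LYP-D3(BJ)/def2-SVP less 7.9 kcal/mol, give or take 1.3 kcal/mol, that span's farthest reach from its median; the margin tells how well the one level can stand in for the other in this class, not how accurate either is. On this step: -23.3 kcal/mol less 7.9 kcal/mol gives -31.2 kcal/mol; at ωB97M-V/def2-TZVP the calculation gives -30.7 kcal/mol, a gap of 0.5 kcal/mol, inside the margin; without the median shift the two values lie 7.4 kcal/mol apart.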